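`F[C:6]([CH:8]=[CH2:2])=[CH2:4].NC(=O)[CH:9]=[CH2:5]`

Two bonds have to be made: C2-C5 forms and C4-C9 forms. Nothing is broken outright, yet three double bonds are given up as drawn. C2-C8 drops to a single bond, C6-C4 drops to a single bond, C5-C9 drops to a single bond, and C8-C6 rises to a double bond. The partners are the fluorinated diene `C=CC(=C)F` and the amide-bearing alkene `C=CC(N)=O`; with labels the step is `F[C:6]([CH:8]=[CH2:2])=[CH2:4].NC(=O)[CH:9]=[CH2:5]>>NC(=O)[C@@H:9]1[CH2:4][C:6](F)=[CH:8][CH2:2][CH2:5]1`. The fluorine stands on C6 and the amide group on C9, so the product `NC(=O)[C@H]1CCC=C(F)C1` carries both on a carbon ring of six members.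

What has to be known about the saddle point before any energy is quoted? Its shape: the reacting atoms form a ring of six atoms there, the approach is endo, and the diene is s-cis. And what does a barrier mean in what follows? Here a convention is needed: the level is B3LYP-D3(BJ)/def2-SVP in the gas phase and the energies are given in electronic energy, unless something else is named; a barrier is counted from the separated molecules.

How high is the climb where the geometries were found? The optimised structures yield a barrier of 12.4 kcal/mol in electronic energy above the separated molecules at B3LYP-D3(BJ)/def2-SVP in the gas phase. What lies on the far side? The product stands at a reaction energy of -46.7 kcal/mol in electronic energy between the separate, relaxed molecules of the two sides at B3LYP-D3(BJ)/def2-SVP in the gas phase.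

A sceptic now asks what the number is worth once the level is changed while the structures are kept. The saddle point and the minima on both sides stay as optimised, and every further level is a single point on them.

Begin with the level that bears the related name. It returns a barrier of 21.7 kcal/mol in electronic energy above the separated molecules at B3LYP/6-31G(d)//B3LYP-D3(BJ)/def2-SVP in the gas phase, beside a reaction energy of -39.7 kcal/mol in electronic energy between the separate, relaxed molecules of the two sides at B3LYP/6-31G(d)//B3LYP-D3(BJ)/def2-SVP in the gas phase. Which way is the shift, and how far? In electronic energy in the gas phase, the change from B3LYP-D3(BJ)/def2-SVP to B3LYP/6-31G(d)//B3LYP-D3(BJ)/def2-SVP raises the barrier, counted from the separated molecules, by 9.3 kcal/mol.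

Next come the two single points of one family, taken by basis set. One of them has a barrier of 10.6 kcal/mol in electronic energy above the separated molecules at PBE0-D3(BJ)/def2-SVP//B3LYP-D3(BJ)/def2-SVP in the gas phase, and in electronic energy in the gas phase, the change from B3LYP-D3(BJ)/def2-SVP to PBE0-D3(BJ)/def2-SVP//B3LYP-D3(BJ)/def2-SVP lowers the barrier, counted from the separated molecules, by 1.8 kcal/mol. Its companion has a barrier of 13.4 kcal/mol in electronic energy above the separated molecules at PBE0-D3(BJ)/def2-TZVP//B3LYP-D3(BJ)/def2-SVP in the gas phase.

What of the remaining family? One member shows a barrier of 16.6 kcal/mol in electronic energy above the separated molecules at M06-2X/6-311+G(d,p)//B3LYP-D3(BJ)/def2-SVP in the gas phase, and in electronic energy in the gas phase, the change from B3LYP-D3(BJ)/def2-SVP to M06-2X/6-311+G(d,p)//B3LYP-D3(BJ)/def2-SVP raises the barrier, counted from the separated molecules, by 4.2 kcal/mol. The other member shows a barrier of 18.1 kcal/mol in electronic energy above the separated molecules at M06-2X/def2-TZVP//B3LYP-D3(BJ)/def2-SVP in the gas phase, and in electronic energy in the gas phase, the change from B3LYP-D3(BJ)/def2-SVP to M06-2X/def2-TZVP//B3LYP-D3(BJ)/def2-SVP raises the barrier, counted from the separated molecules, by 5.7 kcal/mol.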